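Notes on one step, drawing first: `[O:8]=[C:4]([O:2][C@:1]1([CH2:7][C@H](C)CCC1)CNC(c1c2c(nc(cc2)N2CC[C@H](C2)C(O)(C)C)ccc1Cl)=O)C>>[O:2]=[C:4]([OH:8])C.n1c(ccc2c(c(Cl)ccc12)C(=O)NC[C:1]1CCC[C@H]([CH:7]=1)C)N1CC[C@H](C1)C(C)(C)O`.

The drawing shows a loss of acetic acid from an acetate.

On the left, C1 is a ring carbon with no hydrogen. It carries O2 of the acetate group and a methylene group bearing the amide nitrogen, and it has two ring neighbours, one of them C7. C7 carries H7 and is joined to the ring carbon that bears the methyl group. In the acetate group, O2 links C1 to C4, and O8 is the doubly bonded oxygen on C4. The ring in the reactant is six-membered.

Bond changes as drawn: O8-H7 forms, while O2-C1 breaks and C7-H7 breaks. C4-O8 turns into a single bond, C4-O2 becomes a double bond and C1-C7 rises to a double bond.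

Open questions. How long are O8-H7, O2-C1 and C7-H7 in the transition state? How far has each bond changed there? What is the barrier, and how do the two sides compare in energy?

Baseline for the two bonds that break: the reactant has O2-C1 at 1.46 Å in the path's first minimum and a C7-H7 distance of 1.09 Å at the path's start. Against that, the calculation has lengths of 1.40 Å for O8-H7 and 2.11 Å for O2-C1 and 1.26 Å for C7-H7 at the saddle point. For the new bond, the acetic acid in the computation finds O8-H7 measuring 0.98 Å at the product end.

Now how far each bond has changed. For that, the bond orders are Wiberg values, computed with GFN2-xTB. The three bonds that form or break come out with an O8-H7 bond order of 0.28 in the transition structure, an O2-C1 bond order of 0.24 and a C7-H7 bond order of 0.52. What about C4-O8, C4-O2 and C1-C7? The computed values are a C4-O8 bond order of 1.44, a C4-O2 bond order of 1.48 and a C1-C7 bond order of 1.36.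

Then the energies. Convention for these notes: numbers mean gas-phase electronic energy, counted from the path's first minimum.

The origin of both energies and geometries is OrbMol v2, which is a neural network potential. The potential stands in for ωB97M-V in def2-TZVPD. Each electronic energy carries a correction from a small network taught on related steps at the potential's target DFT level.

How high is the saddle point? The step has a barrier of 46.7 kcal/mol. And the balance between the two sides? The computed step comes with an energy of reaction of 9.0 kcal/mol from the first minimum to the last, where the products lie together as one complex. The barrier is that of one starting conformer. Electronic energies hold no zero-point energy, while a hydrogen moves in this step.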